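In `C[C:3](/[CH:7]=[C:2](/c1ccco1)[CH:9]=[CH2:1])=[C:4]=O>>C[C:3]1=[CH:7][C:2](c2ccco2)=[CH:9][CH2:1][C:4]1=O`, the bond that has to be made is C4-C1, and no bond has to be broken outright; C4-C3, C7-C2 and C9-C1 each drop to a single bond.

The step drawn here, read from left to right, is a six-electron ring closure of a dienylketene to a cyclohexa-2,4-dienone.

The molecule on the left is an open chain of carbon atoms with a ketene at one end and a terminal methylene, C1, at the other. C4 is the central carbon of the ketene, bonded to the oxygen and doubly bonded to C3. C3 carries a methyl group and is joined by a single bond to C7. C7 bears one hydrogen and is doubly bonded to C2. C2 carries a furan ring, attached through the ring carbon next to the furan oxygen, and is joined by a single bond to C9. C9 bears one hydrogen and is doubly bonded to C1.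

The molecule on the right is a cyclic ketone whose ring has six carbon atoms. In it, C3-C7 rises to a double bond, and so does C2-C9. C4 is a carbonyl carbon bonded to C3 and C1, and C1 is a methylene carbon of the ring, bonded to C4 and C9.

All energies are electronic energies in the gas phase; one set of geometries, optimised at B3LYP-D3(BJ)/def2-SVP, serves both levels; each reaction energy is taken between the minima at the two ends of the path.

At B3LYP-D3(BJ)/def2-SVP this step's reaction energy is -32.3 kcal/mol; at B3LYP-D3(BJ)/def2-TZVP it is -29.1 kcal/mol, a shift of +3.2 kcal/mol.

Within the class, over 67 counted steps, shifts run from +2.2 kcal/mol to +3.1 kcal/mol in eight cases of ten, with a median of +2.7 kcal/mol; this step, one of those counted, lies over that span.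

For a further step of this class, its reaction energy at B3LYP-D3(BJ)/def2-SVP plus 2.7 kcal/mol stands for the one at B3LYP-D3(BJ)/def2-TZVP, usually to within 0.5 kcal/mol (how far the span above reaches from its median); what the margin covers is the shift's spread among the counted steps, not the error of either level.

For this step the rule yields -32.3 kcal/mol plus 2.7 kcal/mol, that is -29.6 kcal/mol; the value computed at B3LYP-D3(BJ)/def2-TZVP is -29.1 kcal/mol, a gap of 0.5 kcal/mol, inside the margin; a step beyond the span's end nearer the median can still lie inside the margin, which is the span's longer side.

How often such an estimate holds was counted on some computed cases of the class; for further cases it may hold less often.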